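The bonds to be made and broken can be read from `COC(=O)c1cc[c:1](=[O:5])[nH:6]n1.[OH2:2]>>COC(=O)c1cc[c:1]([OH:5])[n:6]n1.[OH2:2]`: H6-O2 and O5-H2 form, while H6-N6 and O2-H2 break. As drawn, from left to right, this step is a tautomerisation by a 1,3-proton shift over one relay molecule. Partner A is `COC(=O)c1cc[c:1](=[O:5])[nH:6]n1`, which bears C1, H6, O5 and N6, and partner B is `[OH2:2]`, which bears O2 and H2.

What surrounds the reacting atoms? The ring of partner A has six atoms, and two of them are adjacent nitrogens. N6 is one of these, and it carries H6 on the left side of the arrow. C1 is its neighbour in the ring and holds O5 by a double bond as drawn. The other ring nitrogen stands next to the ring carbon that bears the methyl ester group. Partner B takes up H6 at O2 and hands H2 to O5, and the product side again holds one such molecule. On the right side, C1-O5 drops to a single bond.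

Two hydrogens have to move. Does an intermediate stand between the two transfers, or is there a single passage? The path runs in one stage.

How long are the four bonds at the top of that passage? The two bonds that must break show an H6-N6 distance of 1.03 Å at the reactant end of the path and an O2-H2 distance of 0.98 Å. The optimised structure has H6-O2 at 1.12 Å and O5-H2 at 1.34 Å and H6-N6 at 1.43 Å and O2-H2 at 1.13 Å at the transition state. The two new bonds finish with an H6-O2 distance of 0.98 Å at the product end of the path and an O5-H2 distance of 1.00 Å.

Lengths alone leave open how far each bond has travelled, so bond orders come in. Charges are IAO charges and bond orders are Wiberg bond orders in the IAO basis, at B3LYP-D3(BJ)/ma-def2-SVP (with p functions on hydrogen).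

How far has each transfer come? Around H6, H6-O2 stands at 65% of its change in bond order at the transition state, and H6-N6 stands at 64% of its change in bond order. Around H2, O5-H2 stands at 41% of its change in bond order, and O2-H2 stands at 40% of its change in bond order. Setting one transfer beside the other, H6-N6 is further along than O5-H2 at the transition state.

Do the two bonds at each hydrogen keep pace along the whole path? Along the path H6-O2 and H6-N6 change together, and along the path O5-H2 and O2-H2 change together.

Where does this place the saddle point between the two sides? The four forming and breaking bonds have made 52% of their change in bond order on average at the transition state, and the saddle point is central. The calculation also assigns it a synchronicity of 0.85 at the transition state.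

Does charge pass between the partners on the way up? Partner A has taken up 0.13 e of charge at the transition state, and partner B has given up 0.13 e of charge at the transition state.

What does it cost to bend each partner into that shape? Energies enter here, and unless something else is named, an energy here is an electronic energy at ωB97M-V/def2-TZVP on geometries from B3LYP-D3(BJ)/ma-def2-SVP (with p functions on hydrogen) in a conductor-like polarizable continuum model of water and a barrier is counted from the separated molecules; the geometries were optimised in that medium too. The electronic distortion energy of partner A at B3LYP-D3(BJ)/ma-def2-SVP (with p functions on hydrogen) in a conductor-like polarizable continuum model of water, 44.6 kcal/mol, is larger than that of partner B, 11.5 kcal/mol. Set against this cost is an electronic interaction energy of -43.8 kcal/mol between the two distorted partners at the transition state at B3LYP-D3(BJ)/ma-def2-SVP (with p functions on hydrogen) in a conductor-like polarizable continuum model of water.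

How high, then, is the climb? For this step the calculation gives a barrier of 13.3 kcal/mol at ωB97M-V/def2-TZVP//B3LYP-D3(BJ)/ma-def2-SVP (with p functions on hydrogen) in a conductor-like polarizable continuum model of water, in electronic energy, above the separated molecules.

Where does the step end? It closes with a reaction energy of 7.4 kcal/mol at ωB97M-V/def2-TZVP//B3LYP-D3(BJ)/ma-def2-SVP (with p functions on hydrogen) in a conductor-like polarizable continuum model of water, in electronic energy, between the separate, relaxed molecules of the two sides.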